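`[CH2:6]=[N+:4]=[N-:7].C/[CH:2]=[CH:1]/Sc1ccccc1`

Two bonds have to be made: C6-C2 forms between the methylene carbon of `[CH2:6]=[N+:4]=[N-:7]` and the methyl-bearing alkene carbon of `C/[CH:2]=[CH:1]/Sc1ccccc1`, and N7-C1 forms between the terminal nitrogen and the alkene carbon that carries the phenylthio group. No bond is broken outright. In the drawn structures C2-C1 drops to a single bond, and C6-N4 drops to a single bond as well, while N4 and N7 remain joined by a double bond in the product `C[C@H:2]1[CH2:6][N:4]=[N:7][C@@H:1]1Sc1ccccc1`. The formal charges on N4 and N7 of the diazo compound are gone in the product, which is drawn neutral at every atom. The three atoms C6, N4 and N7 of one partner and the two atoms C2 and C1 of the other make up the ring of five reacting atoms at the transition state, and the same five atoms are the ring of the product. The methyl group on C2 and the sulfur substituent on C1 stand on opposite sides of the double bond in the alkene, and both carbons are stereocentres in the product.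

The structures leave several things open. How long are the two new bonds at successive points of the path, and how much bond order do they carry there? Where on the path does the transition state lie? Do the bond changes come in one stage or in several? How high is the barrier?

Two conventions are needed to follow the path. For the bonds, bond orders are Wiberg bond orders in the IAO basis. For the energies, the level is B3LYP-D3(BJ)/def2-SVP in the gas phase and the energies are given in electronic energy, unless something else is named; a barrier is counted from the complex of the two partners.

The place to begin is a point on the reactant side, where the two contacts C6-C2 and N7-C1 are the distances to look at. In the calculation, 25% into the stretch of the path in which the bonds change, the electronic energy at B3LYP-D3(BJ)/def2-SVP in the gas phase stands at 19.8 kcal/mol above the complex of the two partners; C6-C2 is 2.29 Å long (bond order 0.24), N7-C1 is 2.51 Å long (0.16).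

The next matter is the position of the saddle point along this stretch. According to the computed path, the transition state lies at 35% of the stretch of the path in which the bonds change. Measured on the bonds themselves, judged by how far the bond changes have come, the transition state is early. The height of this saddle point comes out as a 21.2 kcal/mol barrier in electronic energy above the complex of the two partners at B3LYP-D3(BJ)/def2-SVP in the gas phase. A single-point energy on the same geometry gives a 23.2 kcal/mol barrier in electronic energy above the complex of the two partners at ωB97M-V/def2-TZVP//B3LYP-D3(BJ)/def2-SVP in the gas phase.

Beyond the saddle point the question is how each new bond proceeds through its own change. For the carbon-carbon bond, C6-C2 reaches half of its change at 41% of the stretch of the path in which the bonds change. For the nitrogen-carbon bond, N7-C1 reaches half of its change at 53% of that stretch. As to the form of the whole process, along the path the bonds change in one stage.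

What remains is the product end of the stretch, where the ring of the pyrazoline is drawn closed and the same two distances can be read again beside the energy. In the optimised path, 99% into the stretch of the path in which the bonds change, the electronic energy at B3LYP-D3(BJ)/def2-SVP in the gas phase stands at 18.5 kcal/mol below the complex of the two partners; C6-C2 is 1.55 Å long (bond order 0.97), N7-C1 is 1.66 Å long (0.88).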